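How does the open-chain nitro compound `C=C/C=C/CCCC(=C)[N+](=O)[O-]` become the bicyclic `O=[N+]([O-])[C@]12CCC=C[C@H]1CCC2`, and how do its bonds change along the path?

At the reactant end of the path, the molecule holds no ring; with labels it is `O=[N+]([O-])[C:7](CCC/[CH:4]=[CH:9]/[CH:6]=[CH2:5])=[CH2:3]`. C7 carries the nitro group and is doubly bonded to the terminal methylene carbon C3. A chain of three methylene groups links C7 to C4. From C4 the chain goes on as a double bond to C9, a single bond from C9 to C6, and a double bond from C6 to the terminal methylene carbon C5.

As drawn, from left to right, this step is an intramolecular Diels-Alder reaction.

Two bonds form in this step: C5-C3 and C4-C7. C5-C6, C9-C4 and C3-C7 each drop to a single bond, and C6-C9 rises to a double bond. The nitro group stays on C7, and none of its bonds stands among those that change. In the drawn product a six-membered ring shares one bond with a five-membered ring. One ring runs through C7, C3, C5, C6, C9 and C4; the other runs through C7, C4 and the three methylene groups of the chain. The shared bond is C4-C7, and C6-C9 is the double bond of the product.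

Three questions stay open. How high is the barrier? Where does the transition state lie? Do the two new bonds change together or one after the other?

By bond order is meant the Wiberg bond order in the IAO basis. Energies are given in electronic energy at B3LYP-D3(BJ)/def2-SVP in the gas phase, unless something else is named, and a barrier is counted from the minimum at the reactant end of the path.

Start with the pairs of carbons that are to be joined, C5 with C3 and C4 with C7. In the calculation, at 3% of the stretch of the path in which the bonds change the electronic energy at B3LYP-D3(BJ)/def2-SVP in the gas phase is 6.6 kcal/mol above the minimum at the reactant end of the path, with C5-C3 at 2.63 Å (bond order 0.08), C4-C7 at 2.75 Å (0.04).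

Next, look at the top of the climb. How high does it stand? The climb comes out as a 14.0 kcal/mol barrier in electronic energy above the minimum at the reactant end of the path at B3LYP-D3(BJ)/def2-SVP in the gas phase, and as a 19.8 kcal/mol barrier in electronic energy above the minimum at the reactant end of the path at ωB97M-V/def2-TZVP//B3LYP-D3(BJ)/def2-SVP in the gas phase.

Where on the path does this top stand? The transition state lies at 39% of the stretch of the path in which the bonds change. Judged by how far the bond changes have come, the transition state is early.

Which of the two new bonds has come further there? At the transition state, C4-C7 is less advanced than C5-C3.

Now back to the sequence over the whole stretch. Along the path C4-C7 lags behind C5-C3. Where does each new bond reach the midpoint of its change? C5-C3 reaches half of its change at 42% of the stretch of the path in which the bonds change, and C4-C7 reaches half of its change at 61% of that stretch.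

How many stages does the path have? The path has a single stage.

What remains to look at is the pair of new bonds at the close of the stretch. At 100% of the stretch of the path in which the bonds change the electronic energy at B3LYP-D3(BJ)/def2-SVP in the gas phase is 26.8 kcal/mol below the minimum at the reactant end of the path, with C5-C3 at 1.55 Å (bond order 0.99), C4-C7 at 1.70 Å (0.90).

The point at 100% of that stretch is not the path's end: its energy stands 11.8 kcal/mol above the minimum at the product end of the path. The whole step has a -38.6 kcal/mol reaction energy in electronic energy between the minima at the two ends of the path at B3LYP-D3(BJ)/def2-SVP in the gas phase.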